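`C[C:8](F)=[C:2]=O.CC(C)[CH:6]=[O:3]`

C8 of `C[C:8](F)=[C:2]=O` carries a methyl group and a fluorine atom, and its remaining bond is a double bond to C2. C2 carries no substituent of its own: it is the central carbon of a cumulated pair of double bonds, joined to C8 on one side and to a terminal oxygen atom on the other. In the partner, isobutyraldehyde, `CC(C)[CH:6]=[O:3]`, the carbonyl carbon C6 carries one hydrogen atom and an isopropyl group, and its double bond runs to the oxygen atom O3. The isopropyl group is joined to C6 through its branching carbon, which holds two methyl groups and one hydrogen atom. The whole change is drawn as `C[C:8](F)=[C:2]=O.CC(C)[CH:6]=[O:3]>>CC(C)[C@@H:6]1[C@@:8](C)(F)[C:2](=O)[O:3]1`. Four atoms take part in it. C8-C6 forms between the substituted end of the cumulated chain and the carbonyl carbon, and C2-O3 forms between the central carbon and the carbonyl oxygen. No bond breaks outright as drawn. C8-C2 drops to a single bond, and C6-O3 drops to a single bond. The terminal oxygen atom on C2 takes no part in these bond changes and remains doubly bonded to C2. The product, `CC(C)[C@H:6]1[O:3][C:2](=O)[C@:8]1(C)F`, is a cyclic ester with a four-membered ring. That ring runs from C6 through C8 and C2 to O3 and back to C6. The methyl group and the fluorine atom both remain on C8, now a ring carbon with four single bonds. The isopropyl group and the hydrogen atom remain on C6, which is bonded to the ring oxygen O3. C2 is the carbonyl carbon of the ester, and O3 is its ring oxygen. C6 and C8 are neighbouring stereocentres, each with its configuration specified in the drawn product. As drawn, this reaction is a [2+2] cycloaddition of a ketene with a carbonyl compound to a beta-lactone; a card of that class is counted over 32 such reactions that we have computed ourselves, each with a path that joins its two ends; all of them pair a disubstituted ketene with an aliphatic aldehyde, and vary in the second group, beside methyl, on the ketene's end carbon and in the group on the aldehyde's carbonyl carbon. Energies are electronic energies at ωB97M-V/def2-TZVP//B3LYP-D3(BJ)/def2-SVP in the gas phase; a barrier counts from the separated molecules. Eight of ten barriers of the card lie between 16.3 kcal/mol and 26.7 kcal/mol; the median is 22.8 kcal/mol. The card's test on itself: each member is left out in turn and given the median of the others; the mean absolute error is 3.5 kcal/mol, and 25% of the estimates lie within two kcal/mol. This reaction's own estimate, made without it, is 22.9 kcal/mol. Computed for this reaction itself, the barrier is 20.6 kcal/mol. Among the card's barriers this one lies inside the span that holds eight of ten. The estimate missed by 2.3 kcal/mol, too high; that is smaller than the card's mean error of 3.5 kcal/mol. At the saddle point, C8-C6 measures 2.13 Å to 2.56 Å in eight of ten of the card's reactions, 2.35 Å by the card's estimate and 2.58 Å in the calculation; C2-O3 measures 1.66 Å to 2.14 Å in eight of ten of the card's reactions, 1.85 Å by the card's estimate and 1.64 Å in the calculation. Judged by how far the bond changes have come, the transition state is early.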